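`C=[C:4]1O[N:9]1[C:3](N)=[O:8]`

Four atoms carry all of the change at the saddle point, and there they close a ring: C4, N9, C3 and O8. The starting material is `C=[C:4]1O[N:9]1[C:3](N)=[O:8]`. As drawn, it holds a small ring of three atoms, made of C4, an oxygen and N9, and C4 also bears a methylene end outside that ring. N9 carries a side arm: the carbon C3, which has an amino group and the carbonyl oxygen O8.

The product is `C=[C:4]1O[N:9]=[C:3](N)[O:8]1`, a ring of five atoms as drawn. Reading from one structure to the other, the bookkeeping is plain. The bond C4-O8 forms, which ties the carbonyl oxygen to the ring carbon. The bond N9-C4 breaks, which opens the small ring. N9-C3 rises to a double bond, and C3-O8 drops to a single bond. The oxygen between C4 and N9 stays where it is, and so do the methylene end and the amino group. In effect C4 is handed over from N9 to O8, and the side arm is taken up into the new ring.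

For somebody who wants to make use of such a rearrangement, two things are open. How high is the barrier for this handover? And how far does the answer depend on the level at which the energy is evaluated? The geometries, that of the saddle point and those of the minima on both sides, were all optimised at B3LYP-D3(BJ)/def2-SVP; every other level is an energy evaluation on those same structures.

A word on conventions comes in here: the level is B3LYP-D3(BJ)/def2-SVP in the gas phase and the energies are given in electronic energy, unless something else is named; a barrier is counted from the minimum at the reactant end of the path.

As for the height of the climb, on the geometries optimised at B3LYP-D3(BJ)/def2-SVP, the saddle point's and those of the minima on both sides, the barrier in electronic energy above the minimum at the reactant end of the path in the gas phase comes to 40.0 kcal/mol at B3LYP-D3(BJ)/def2-SVP, 40.2 kcal/mol at B3LYP/def2-SVP, 42.7 kcal/mol at M06-2X/def2-TZVP and 39.8 kcal/mol at ωB97M-V/def2-TZVP.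

Next come the reaction energies, in the same order of levels. The geometry's own level yields a reaction energy in electronic energy between the minima at the two ends of the path at B3LYP-D3(BJ)/def2-SVP in the gas phase that comes to -20.5 kcal/mol. Leaving the dispersion term out, the result is a reaction energy in electronic energy between the minima at the two ends of the path at B3LYP/def2-SVP//B3LYP-D3(BJ)/def2-SVP in the gas phase that comes to -20.5 kcal/mol. The third level returns a reaction energy in electronic energy between the minima at the two ends of the path at M06-2X/def2-TZVP//B3LYP-D3(BJ)/def2-SVP in the gas phase that comes to -20.4 kcal/mol. From the fourth comes a reaction energy in electronic energy between the minima at the two ends of the path at ωB97M-V/def2-TZVP//B3LYP-D3(BJ)/def2-SVP in the gas phase that comes to -20.5 kcal/mol.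

What remains is how each barrier stands against that of the geometry's own level. For the level that lacks the dispersion term, in electronic energy in the gas phase, the change from B3LYP-D3(BJ)/def2-SVP to B3LYP/def2-SVP//B3LYP-D3(BJ)/def2-SVP moves the barrier, counted from the minimum at the reactant end of the path, by 0.2 kcal/mol, which counts as about the same. In electronic energy in the gas phase, the change from B3LYP-D3(BJ)/def2-SVP to M06-2X/def2-TZVP//B3LYP-D3(BJ)/def2-SVP raises the barrier, counted from the minimum at the reactant end of the path, by 2.7 kcal/mol. In electronic energy in the gas phase, the change from B3LYP-D3(BJ)/def2-SVP to ωB97M-V/def2-TZVP//B3LYP-D3(BJ)/def2-SVP moves the barrier, counted from the minimum at the reactant end of the path, by 0.2 kcal/mol, which counts as about the same.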